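Student: What happens in this step, and what does its barrier tell me about a further step of its class?

Tutor: Take the step as drawn: `N[C:4]1([OH:5])O[CH2:6]1.[NH:2]=[CH2:1]>>N[C:4](O[CH2:6][CH2:1][NH2:2])=[O:5]`. Start with the groups on the reacting atoms. C4 carries an amino group and a hydroxyl group made of O5 and H5, and it belongs to a three-membered ring with C6 and one oxygen. C6 is a methylene carbon, bonded to C4 and to that ring oxygen. The partner is methanimine, with a methylene end at C1 double-bonded to N2, and N2 carries one hydrogen of its own. What changes in this step is this: a carbon-carbon bond forms, a hydrogen-nitrogen bond forms, a carbon-carbon bond breaks, a hydrogen-oxygen bond breaks, a carbon-oxygen single bond becomes a double bond and a carbon-nitrogen double bond becomes a single bond; the class of this step holds steps that start from two molecules, taken from a public data set and computed anew, that share one pattern of such changes with it. Of a structure only the changing bonds, and which of them have an atom in common, decide on membership; 10 non-hydrogen atoms is the largest member's size.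

Now put the labels on those changes. C6-C4 breaks, which opens the three-membered ring, and C6-C1 forms, which joins the two molecules. O5-H5 breaks and N2-H5 forms, which places H5 on the nitrogen. C4-O5 rises to a double bond, and C1-N2 drops to a single bond. At the saddle point the reacting atoms form a ring of six atoms: C6, C1, N2, H5, O5 and C4. New in the product `[NH2:2][CH2:1][CH2:6]O[C:4](N)=[O:5]` is an open chain, in which N2 now bears two hydrogens and C4 bears the amino group, the oxygen of the former ring and the double-bonded O5.

Both barriers count from the separated molecules, at B3LYP-D3(BJ)/def2-SVP, with geometries and harmonic frequencies of that level, as ideal gases at 298.15 K and 1 atm each; in this class two molecules meet at the saddle point. The Gibbs free energy of activation is the electronic barrier plus the changes in zero-point energy and thermal enthalpy, plus the entropy term, which is minus the temperature times the change in entropy. This step's barrier goes from 18.2 kcal/mol in electronic energy to 29.6 kcal/mol in free energy: by +11.4 kcal/mol. At the saddle point the two partners travel and tumble as one body; the free motion that is lost shows in the entropy term, +12.3 kcal/mol by itself. 129 steps counted for the class: a median correction of +11.1 kcal/mol, four in five between +9.9 kcal/mol and +12.4 kcal/mol; this step's correction lies inside that range. A margin of 1.3 kcal/mol around the electronic barrier plus 11.1 kcal/mol took in at least four in five of these steps: keep it for a further step. For this step the sum is 29.3 kcal/mol, the computed barrier 29.6 kcal/mol: a gap of 0.3 kcal/mol, inside the margin. B3LYP-D3(BJ)/def2-SVP puts this step's electronic barrier too low: on the same geometries ωB97M-V/def2-TZVP gives 28.1 kcal/mol.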